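Seeing the structures, one thinks at once of a chain of four carbons closing on itself: `C/[CH:2]=[C:4](\N)[C:9](N)=[C:6](N)N>>C[C@@H:2]1[C:6](N)(N)[C:9](N)=[C:4]1N`. The forecaster thought of a thermal electrocyclic ring closure, with a diene becoming a cyclobutene.

What do the drawings settle? C2 carries a methyl group, C4 and C9 carry one amino group each, and C6 carries two. The drawn product has a four-membered ring: C6-C2 is the new bond, C9-C4 rises to a double bond, and C9-C6 and C4-C2 each drop to a single bond.

How high should the barrier be? The forecaster reasoned that the closure would be uphill because conjugation would be traded for a four-membered ring. It thought that C6 would become a tetrahedral carbon and lose the conjugation of its amino groups, and that this would add to the cost. The forecaster judged that amino groups on adjacent carbons would twist the reactant about its central bond, and that ring formation would relieve some of that. The forecaster concluded that the barrier would be built on top of this uphill step, with both effects weighed into one figure.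

Where on the path should the transition state stand? The forecaster reasoned that an uphill step should bring it toward the product, and that the terminal carbons would have to pyramidalize before their lobes overlapped effectively. The forecaster concluded that it would be late. The forecaster pictured C6 and C2 at that point inside a van der Waals contact, and it thought them still apart by more than a single bond.

What kind of path does the calculation find? The search ends on a structure with a single imaginary frequency of 339i cm-1, and the path runs in one stage.

How high is the climb? Unless something else is named, an energy here is an electronic energy at ωB97M-V/def2-TZVP on geometries from B3LYP-D3(BJ)/def2-SVP in the gas phase, and a barrier is counted from the minimum at the reactant end of the path. The calculation gives a 38.8 kcal/mol barrier in electronic energy above the minimum at the reactant end of the path at ωB97M-V/def2-TZVP//B3LYP-D3(BJ)/def2-SVP in the gas phase. The blind forecast of 38.0 kcal/mol for the barrier in electronic energy above the minimum at the reactant end of the path at ωB97M-V/def2-TZVP//B3LYP-D3(BJ)/def2-SVP in the gas phase lies 0.8 kcal/mol under the calculated value and counts as a hit. For the step as a whole, the computed figure is a reaction energy of 9.6 kcal/mol in electronic energy between the minima at the two ends of the path at ωB97M-V/def2-TZVP//B3LYP-D3(BJ)/def2-SVP in the gas phase.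

How far apart are the closing carbons? The new ring bond comes out as C6-C2 at 1.59 Å at the product end of the path. Crossing the barrier takes place with C6-C2 at 2.17 Å at the transition state. The forecast of 2.15 Å for C6-C2 is 0.02 Å shorter than the calculated value and counts as a hit.

What happens to the charges on the two ends of the chain? By bond order is meant the Wiberg bond order in the IAO basis, by charge the IAO charge, at B3LYP-D3(BJ)/def2-SVP. One end has a charge of 0.23 e on C6 at the reactant end of the path beside a charge of 0.24 e on C6 at the transition state. The other end has a charge of -0.26 e on C2 at the reactant end of the path beside a charge of -0.25 e on C2 at the transition state.

How far have the bonds come at the top of the climb? The ring closure stands at C6-C2 with a bond order of 0.47. The bonds of the chain appear as C9-C6 with a bond order of 1.12, C9-C4 with a bond order of 1.48 and C4-C2 with a bond order of 1.21. C6-C2 has made 50% of its change in bond order. The blind forecast that the transition state would be late does not hold: the saddle point is central.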